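We need one new bond and one broken bond on this board, and both belong to `CC(C)O[CH2:4][C:2][O:9]C`: H4-C2 forms and H4-C4 breaks. Let us read the drawing slowly. C2 carries two bonds as drawn, one to O9 and one to C4. O9 carries a methyl group. C4 carries an isopropoxy group, H4 and a second hydrogen. H4 is the atom that travels, from C4 to the neighbouring carbon C2. In the same step, C4-C2 rises to a double bond. The second hydrogen stays where it is, and the methyl and isopropyl groups stay on their oxygens.

Now we write the arrow out in full: `CC(C)O[CH2:4][C:2][O:9]C>>CC(C)O/[CH:4]=[CH:2]\[O:9]C`. Its partner on the board is `CC(C)O[CH2:4][C:2][O:9]C>>CC(C)O/[CH:4]=[CH:2]/[O:9]C`. Each line ends in an alkene with one oxygen on each carbon. The top line gives the Z-alkene, `CO/C=C\OC(C)C`, with the two oxygens on the same side of the double bond. The bottom line gives the E-alkene, `CO/C=C/OC(C)C`, with the two oxygens on opposite sides. The bonds drawn as forming and breaking are identical on the two lines, and we tell the paths apart by the name of the alkene.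

That leaves us with four things to ask. How high is the barrier on each path, counted from the one reactant they share? What separates the two transition states in the way H4 passes from C4 to C2? How do the two alkenes compare in energy? And how does the gap between the barriers look at the level used for the geometries?

Let us follow H4 along the Z-alkene path: it leaves C4, arrives on C2, and the oxygens come to rest on one side. Along the E-alkene path the same atoms take part, and the oxygens come to rest on opposite sides. Each line has its own saddle point between its two ends.

It is time to bring in energies, and we write the convention beside the drawing: the level is ωB97M-V/def2-TZVP//B3LYP-D3(BJ)/def2-SVP in the gas phase, the energies are given in electronic energy and a barrier is counted from the reactant at its lowest located minimum, unless something else is named. Both paths start from `CO[C]COC(C)C`. In the calculation, going from the Z-alkene path to the E-alkene path raises the barrier in electronic energy above the reactant at its lowest located minimum at ωB97M-V/def2-TZVP//B3LYP-D3(BJ)/def2-SVP in the gas phase by 2.1 kcal/mol, from 14.5 kcal/mol to 16.6 kcal/mol. With those two barriers on the board, the Z-alkene path is favoured over the E-alkene path, of the paths computed.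

Now we turn to the saddle points themselves, and we want to talk about how far the bonds have changed there. For that purpose, the bond orders are of Wiberg's kind, in the IAO basis, at B3LYP-D3(BJ)/def2-SVP. Where on its path does each saddle point stand? The transition state is central in both paths. Next we set the two structures beside each other and ask about the bonds to H4: the two paths are about the same in the mean share of their change in bond order that the two forming and breaking bonds have made, the share of its change in bond order that H4-C2 has made, the share of its change in bond order that H4-C4 has made and the synchronicity, all at the transition state. And what is the balance of those two bonds on the E-alkene path taken alone? H4-C4 and H4-C2 are about equally far along at the E-alkene transition state.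

Our attention moves to the far end of the arrows, where the two alkenes stand. Do they end apart in energy? The reaction energy in electronic energy between the reactant and the product, each at its lowest located minimum at ωB97M-V/def2-TZVP//B3LYP-D3(BJ)/def2-SVP in the gas phase on the Z-alkene path, -47.4 kcal/mol, and that on the E-alkene path, -47.7 kcal/mol, are about the same.

One further line goes on the board, for us to set beside the gap we already have: the barrier in electronic energy above the reactant at its lowest located minimum at B3LYP-D3(BJ)/def2-SVP in the gas phase on the E-alkene path, 16.6 kcal/mol, is higher than that on the Z-alkene path, 13.9 kcal/mol.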